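What happens to the bonds in `C[CH:8](C)[C:1](C)(C)[Se@:7](C)=[O:3]>>C[C:8](C)=[C:1](C)C.C[Se:7][OH:3]`, and what barrier does the calculation give for it?

As drawn, from left to right, this step is a selenoxide syn elimination. One bond forms, H8-O3, and two break, H8-C8 and C1-Se7, while C8-C1 rises to a double bond and Se7-O3 drops to a single bond. Now look at the atoms that carry these changes in the single reactant, `C[CH:8](C)[C:1](C)(C)[Se@:7](C)=[O:3]`. Se7 is bonded to three groups as drawn: a methyl group, O3 through a double bond, and C1. Se7 also carries the stereo mark of the drawing, and it is the one stereocentre in the molecule. C1 bears no hydrogen: its four bonds go to Se7, to C8 and to two methyl groups. C8 is the neighbouring carbon, and it bears two methyl groups and H8, the one hydrogen on that atom. O3 bears no hydrogen in the reactant and is bonded to Se7 alone. The reacting atoms thus make up a drawn chain that runs from O3 through Se7, C1 and C8 to H8. The five methyl groups have no bond among the changes, and each stays on its own atom. Two molecules come out of the step. In `C[C:8](C)=[C:1](C)C` the new double bond joins C8 and C1, and each of these atoms now bears two methyl groups and nothing else. In `C[Se:7][OH:3]` the new bond is H8-O3, and Se7 now bears its methyl group and O3.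

Counted from the reactant at its lowest located minimum: electronic energies, gas phase, geometries from B3LYP-D3(BJ)/def2-SVP throughout. The barrier of this step: 16.8 kcal/mol at B3LYP-D3(BJ)/def2-SVP; 19.7 kcal/mol at B3LYP-D3(BJ)/def2-TZVP; the move, +2.9 kcal/mol. In its class, 57 steps computed alike, the same change comes to +2.6 kcal/mol in the median and to between +1.7 kcal/mol and +3.2 kcal/mol in eight of ten: this step lies inside that span. A next step of this class computed alike: its barrier at B3LYP-D3(BJ)/def2-SVP plus the class's median, give or take 0.9 kcal/mol, is what to expect at B3LYP-D3(BJ)/def2-TZVP: it held in eight of ten or more of these steps. This step's own sum, 19.4 kcal/mol, misses its barrier at B3LYP-D3(BJ)/def2-TZVP by 0.3 kcal/mol: within the allowance; without the median added the miss is 2.9 kcal/mol; this step is itself among the 57 steps counted.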